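In `C=[C:9]=[O:1].CC(C)(C)[CH:7]=[C:3]=O>>C=[C:9]1[O:1][C:3](=O)[C@@H:7]1C(C)(C)C` two bonds have to be made, C7-C9 and C3-O1. No atom leaves: the product holds every atom of both partners. Both partners are ketenes, and each brings a carbon with two double bonds to the step. The parent ketene has a methylene end on C9, and C9 carries O1 through its second double bond. The other partner has a tert-butyl group and a hydrogen on C7; C7 is doubly bonded to C3, and C3 carries an oxygen of its own through its second double bond.

Read across the arrow, the two new bonds join the partners crosswise. C7, the substituted end of one ketene, forms a new bond to C9, the central carbon of the other. O1, the oxygen of the parent ketene, forms a new bond to C3, the central carbon of the substituted partner. C7-C3 drops to a single bond, and C9-O1 drops to a single bond. Of the four double bonds that C9 and C3 bring along, two remain as drawn: the methylene double bond on C9 and the carbonyl double bond on C3.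

The product as drawn holds a four-membered ring with one oxygen in it, a lactone. Going round this ring one meets C9, O1, C3 and C7, and then C9 again. C3 is now the lactone carbonyl carbon, O1 is the ring oxygen, and C9 bears the methylene group outside the ring.

No structure was relaxed in a solvent: each number there rests on single points at the gas-phase geometries and is set against the gas phase; energies are electronic, at B3LYP-D3(BJ)/def2-SVP, the barrier counted from the complex of the two partners; 0.5 kcal/mol or less counts as about the same. In the calculation, the addition of the two ketenes carries a barrier of 24.3 kcal/mol in the gas phase. The conductor-like model lowers the barrier by 5.2 kcal/mol in acetonitrile and lowers it by 2.8 kcal/mol in toluene. The tert-butyl group stands on C7 in the product as drawn, next to a hydrogen. SMD lowers the barrier by 5.6 kcal/mol in acetonitrile and lowers it by 2.6 kcal/mol in toluene. The conductor-like model and SMD lie within 0.5 kcal/mol of each other in the barrier, for each solvent. C7 is the one stereocentre of the product as drawn. The charges are IAO charges. The labelled atoms are C9 and O1 of the parent ketene and C7 and C3 of the tert-butyl partner; at them C7-C9 and C3-O1 form, and C7-C3 and C9-O1 drop to single bonds. At the transition state the labelled atoms bear 0.11 e more charge, signs aside, than at the reactant end of the path. Take 100 steps computed alike whose labelled atoms bear over 0.10 e more charge, signs aside, at the transition state: acetonitrile in the conductor-like model lowers the barrier in 64 of them, leaves it about the same in 20 and raises it in 16; this step is among the 64 with the lower barrier; in SMD acetonitrile lowers this step's barrier.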